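Groups at the reacting atoms, straight off the drawing of `CC(=O)[C:6]#[N+:1][O-:3].CN(C)/[CH:2]=[CH:5]/C#N>>CC(=O)[C:6]1=[N:1][O:3][C@H:5](C#N)[C@H:2]1N(C)C`: an acetyl group on C6, a dimethylamino group on C2, a cyano group on C5. The step drawn here, read from left to right, is a 1,3-dipolar cycloaddition of a nitrile oxide to an alkene.

The nitrile oxide `CC(=O)[C:6]#[N+:1][O-:3]` offers a chain of three atoms. C6 is triple-bonded to N1, and N1 is single-bonded to O3, with the formal plus charge on N1 and the formal minus charge on O3. C6 has no hydrogen; its one other neighbour is the carbonyl carbon of the acetyl group, and that carbonyl stays as it is across the step. The alkene `CN(C)/[CH:2]=[CH:5]/C#N` has its double bond between C2 and C5, with one hydrogen on each of these carbons. C2 bears the dimethylamino group through its nitrogen, and C5 bears the cyano group through its carbon, one substituent at each end of the double bond.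

Both partners have two different ends, and the drawing fixes how they pair: the carbon end of the nitrile oxide, C6, meets the amine-bearing C2, and the oxygen end, O3, meets the cyano-bearing C5. Two bonds form: C6-C2 forms and O3-C5 forms. C6-N1 drops to a double bond, and C2-C5 drops to a single bond. N1-O3 is drawn single on both sides. At the saddle point the reacting atoms form a ring of five atoms.

The product `CC(=O)[C:6]1=[N:1][O:3][C@H:5](C#N)[C@H:2]1N(C)C` has one new five-membered ring with oxygen and nitrogen as neighbours in it, no formal charges, and two new stereocentres, at C2 and C5.

Both barriers count from the separated molecules, at B3LYP-D3(BJ)/def2-SVP in the gas phase, with geometries and harmonic frequencies of that level; in this class two molecules meet at the saddle point. Added here is the change in zero-point energy, the energy that a molecule's vibrations keep even at absolute zero. This reaction's barrier: 11.3 kcal/mol in electronic energy, 11.7 kcal/mol with zero-point energy; the correction is +0.4 kcal/mol. 1,460 reactions of the class are counted: their median correction is +0.8 kcal/mol, and four of five run from +0.2 kcal/mol to +1.2 kcal/mol. What to try on a further reaction of the class: add 0.8 kcal/mol, allow a margin of 0.6 kcal/mol; at least four cases in five stayed inside that. For this reaction the sum is 12.1 kcal/mol, the computed barrier 11.7 kcal/mol: a gap of 0.4 kcal/mol, inside the margin.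

How often such an estimate holds was counted on some computed cases of the class; for further cases it may hold less often.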